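Note to self: one saddle point, several levels. Reading the groups off the drawing: in `Fc1cccc([C:2]#[N+:4][S-:6])c1` C2 carries the fluorophenyl ring and is bonded to N4, and N4 is bonded to the terminal atom S6. In `CC(C)(C)[C:5]#[CH:8]` C5 carries the tert-butyl group and C8, the other alkyne carbon, carries a hydrogen. The whole step as drawn: `Fc1cccc([C:2]#[N+:4][S-:6])c1.CC(C)(C)[C:5]#[CH:8]>>CC(C)(C)[c:5]1[c:2](-c2cccc(F)c2)[n:4][s:6][cH:8]1`. As drawn, from left to right, this step is a 1,3-dipolar cycloaddition of a nitrile sulfide to an alkyne.

Two bonds form, C2-C5 and S6-C8. The five-membered ring of the product holds C2, N4, S6, C8 and C5, with the fluorophenyl ring and the tert-butyl group on the neighbouring ring atoms C2 and C5.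

The saddle point and the minima on both sides were optimised at B3LYP-D3(BJ)/def2-SVP, in gas phase, and each other level is a single point on those geometries. How high is the barrier at each level? And how far does each number stand from the one at the level of the optimisation?

Convention first: what follows is electronic energy at B3LYP-D3(BJ)/def2-SVP in the gas phase wherever nothing else is named, with each barrier counted from the separated molecules. The reference number is a barrier of 12.2 kcal/mol in electronic energy above the separated molecules at B3LYP-D3(BJ)/def2-SVP in the gas phase. With the same basis set, the first single point comes out as a barrier of 22.2 kcal/mol in electronic energy above the separated molecules at B3LYP/def2-SVP//B3LYP-D3(BJ)/def2-SVP in the gas phase. The second single point on that basis set gives a barrier of 15.2 kcal/mol in electronic energy above the separated molecules at ωB97X-D/def2-SVP//B3LYP-D3(BJ)/def2-SVP in the gas phase. On the other basis set, one single point comes out as a barrier of 18.5 kcal/mol in electronic energy above the separated molecules at M06-2X/def2-TZVP//B3LYP-D3(BJ)/def2-SVP in the gas phase. The last one gives a barrier of 15.6 kcal/mol in electronic energy above the separated molecules at ωB97M-V/def2-TZVP//B3LYP-D3(BJ)/def2-SVP in the gas phase.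

Now the energy of the whole step, reactants to product, with the levels in the same order. The reference here is a reaction energy in electronic energy between the separate, relaxed molecules of the two sides at B3LYP-D3(BJ)/def2-SVP in the gas phase that comes to -74.1 kcal/mol. The single points on the same basis set give a reaction energy in electronic energy between the separate, relaxed molecules of the two sides at B3LYP/def2-SVP//B3LYP-D3(BJ)/def2-SVP in the gas phase that comes to -62.7 kcal/mol and a reaction energy in electronic energy between the separate, relaxed molecules of the two sides at ωB97X-D/def2-SVP//B3LYP-D3(BJ)/def2-SVP in the gas phase that comes to -82.2 kcal/mol. On the other basis set, the calculation finds a reaction energy in electronic energy between the separate, relaxed molecules of the two sides at M06-2X/def2-TZVP//B3LYP-D3(BJ)/def2-SVP in the gas phase that comes to -74.3 kcal/mol and a reaction energy in electronic energy between the separate, relaxed molecules of the two sides at ωB97M-V/def2-TZVP//B3LYP-D3(BJ)/def2-SVP in the gas phase that comes to -82.0 kcal/mol.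

Back to the barrier, to see how far each single point stands from the reference. For the first single point, in electronic energy in the gas phase, the change from B3LYP-D3(BJ)/def2-SVP to B3LYP/def2-SVP//B3LYP-D3(BJ)/def2-SVP raises the barrier, counted from the separated molecules, by 10.0 kcal/mol. For the second on that basis set, in electronic energy in the gas phase, the change from B3LYP-D3(BJ)/def2-SVP to ωB97X-D/def2-SVP//B3LYP-D3(BJ)/def2-SVP raises the barrier, counted from the separated molecules, by 3.0 kcal/mol. On the other basis set, in electronic energy in the gas phase, the change from B3LYP-D3(BJ)/def2-SVP to M06-2X/def2-TZVP//B3LYP-D3(BJ)/def2-SVP raises the barrier, counted from the separated molecules, by 6.3 kcal/mol. And for the last one, in electronic energy in the gas phase, the change from B3LYP-D3(BJ)/def2-SVP to ωB97M-V/def2-TZVP//B3LYP-D3(BJ)/def2-SVP raises the barrier, counted from the separated molecules, by 3.4 kcal/mol.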